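Let us draw the two partners and look at what sits on the atoms that will react. Here is the diene of the methoxy member, `CO/[CH:2]=[CH:1]/[CH:7]=[CH2:8]`, and here is the quinone, `O=C1C=CC(=O)[CH:6]=[C:5]1Cl`. At one end of the diene we have C8, a plain methylene end with two hydrogens. At the other end we have C2, which carries one hydrogen and the methoxy group through its oxygen. Between them stand C1 and C7, each with one hydrogen. On the quinone the reacting pair is C5 and C6: C5 carries the chlorine, C6 carries a hydrogen, and each of them is bonded to a carbonyl carbon of the ring.

Now we write the whole change for that member: `CO/[CH:2]=[CH:1]/[CH:7]=[CH2:8].O=C1C=CC(=O)[CH:6]=[C:5]1Cl>>CO[C@@H:2]1[CH:1]=[CH:7][CH2:8][C@@H:6]2C(=O)C=CC(=O)[C@:5]12Cl`. Two bonds form, C8-C6 and C2-C5, and the reacting atoms make a ring of six atoms at the transition state. Reading across the drawing, C1-C2 drops to a single bond, C8-C7 drops to a single bond, C6-C5 drops to a single bond, and C7-C1 rises to a double bond. The chlorine stays on C5, which ends up as a ring-fusion carbon next to the carbon that bears the methoxy group.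

What changes along the series? The quinone stays as it is, and so does the skeleton of the diene. The group on C2 is what we swap: beside the methoxy diene we write the methyl diene `[CH2:8]=[CH:7]/[CH:1]=[CH:2]/C`, the fluoro diene `[CH2:8]=[CH:7]/[CH:1]=[CH:2]/F` and the bromo diene `[CH2:8]=[CH:7]/[CH:1]=[CH:2]/Br`. So the varied group sits directly on a reacting atom, the one that bonds to the chlorine-bearing C5. As drawn, the four fall into three sorts: C2 is bonded to oxygen in the methoxy member, to carbon in the methyl member, and to a halogen in the fluoro and bromo members.

The forecaster reasoned that the quinone would be strongly electron-poor and that the climb would depend chiefly on how well the diene could donate into it. The forecaster thought that the oxygen lone pair of the methoxy group would push density along the diene toward C8. That carbon was expected to bond to the more electrophilic C6, and the methoxy member should have the lowest barrier. The methyl group was expected to be a weaker donor, and that member should come second. The forecaster argued that both halogens would withdraw inductively and donate only weakly. Bromine should stand below fluorine in barrier, with lone pairs that would sit higher and an attractive contact with the quinone. Fluorine would withdraw most strongly and, the forecaster mistakenly thought, donate least (it is in fact a better π donor than bromine), and on that reasoning the fluoro member should sit highest.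

To put energies on the board we need one convention: energies are given in electronic energy at ωB97M-V/def2-TZVP//B3LYP-D3(BJ)/def2-SVP in the gas phase, unless something else is named, and a barrier is counted from the separated molecules. How high are the four climbs? The blind forecast that the barriers would rise in the order the methoxy member, the methyl member, the bromo member and the fluoro member holds as far as the calculation tells them apart: in rising order of the barrier in electronic energy above the separated molecules at ωB97M-V/def2-TZVP//B3LYP-D3(BJ)/def2-SVP in the gas phase: the methoxy member, 8.3 kcal/mol; the methyl member, 11.3 kcal/mol; the bromo member, 14.4 kcal/mol, and the fluoro member, 14.4 kcal/mol, about the same. The spread across the series comes to a range of 6.1 kcal/mol between the lowest and the highest value of the barrier in electronic energy above the separated molecules at ωB97M-V/def2-TZVP//B3LYP-D3(BJ)/def2-SVP in the gas phase in the series. Next to it we note a range of 7.4 kcal/mol between the lowest and the highest value of the barrier in electronic energy above the separated molecules at B3LYP-D3(BJ)/def2-SVP in the gas phase in the series.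

Now the reaction energies. In rising order of the reaction energy in electronic energy between the separate, relaxed molecules of the two sides at ωB97M-V/def2-TZVP//B3LYP-D3(BJ)/def2-SVP in the gas phase: the fluoro member, -44.1 kcal/mol; the bromo member, -42.7 kcal/mol, and the methyl member, -41.9 kcal/mol, about the same; the methoxy member, -39.6 kcal/mol. Does the reaction energy go along with the barrier here? Among the four members, in every pair that differs in both, the lower barrier in electronic energy above the separated molecules at ωB97M-V/def2-TZVP//B3LYP-D3(BJ)/def2-SVP in the gas phase goes with the higher reaction energy between the separate, relaxed molecules of the two sides; in one further pair the barrier differs though the reaction energy does not.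

Next we look at the reacting atoms at the saddle point. The distance to watch is C2-C5, the new bond at the carbon that carries the varied group. In rising order of the length of C2-C5 at the transition state: the fluoro member, 2.56 Å; the bromo member, 2.67 Å; the methyl member, 2.73 Å, and the methoxy member, 2.74 Å, about the same. Does that distance at the transition state go along with the barrier? Among the four members, in every pair that differs in both, the lower barrier in electronic energy above the separated molecules at ωB97M-V/def2-TZVP//B3LYP-D3(BJ)/def2-SVP in the gas phase goes with the longer C2-C5 distance at the transition state; in one further pair the barrier differs though that distance does not.

Now the partner bond, C8-C6, and how far each bond has come. For that we take one convention: the bond orders are of Wiberg's kind, in the IAO basis, at B3LYP-D3(BJ)/def2-SVP. We begin with the methoxy diene again, where C2-C5 at the transition state of the methoxy member, 2.74 Å, is longer than C8-C6, 1.99 Å. In bond order, C8-C6 stands at 48% of its change in bond order at the transition state of the methoxy member, and C2-C5 stands at 12% of its change in bond order. Moving to the methyl group on C2, C8-C6 stands at 50% of its change in bond order at the transition state of the methyl member, and C2-C5 stands at 16% of its change in bond order. Over on the bromo diene, C2-C5 at the transition state of the bromo member, 2.67 Å, is longer than C8-C6, 1.96 Å. C8-C6 stands at 50% of its change in bond order at the transition state of the bromo member, and C2-C5 stands at 17% of its change in bond order. That leaves the fluoro diene: at the transition state of the fluoro member, C2-C5 is less advanced than C8-C6. C8-C6 stands at 48% of its change in bond order at the transition state of the fluoro member, and C2-C5 stands at 20% of its change in bond order. Stepping back from the four drawings, the transition state is early in all four members.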